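`C1CC12[CH:2]=[CH:6][CH:8]=[CH:5]2.CCOC[CH:7]=[O:4]`

Bonds to make: C2-C7 and C5-O4, as drawn in `C1CC12[CH:2]=[CH:6][CH:8]=[CH:5]2.CCOC[CH:7]=[O:4]>>CCOC[C@@H:7]1[C@H:2]2C3(CC3)[C@H:5]([CH:8]=[CH:6]2)[O:4]1`. Reading the partners off that line, the diene `C1CC12[CH:2]=[CH:6][CH:8]=[CH:5]2` is a five-membered carbocycle with double bonds C2-C6 and C8-C5, joined through the single bond C6-C8. Its one remaining ring carbon sits between C2 and C5 and carries a cyclopropane ring. The aldehyde `CCOC[CH:7]=[O:4]` brings the carbonyl C7-O4, and C7 also holds the ethoxymethyl chain. The carbon end of the carbonyl goes to C2, the oxygen end to C5.

Two bonds form and none breaks. The other changes are shifts of bonding around the ring. C7-O4 drops to a single bond. C2-C6 drops to a single bond, and so does C8-C5. C6-C8 rises to a double bond. The reacting atoms at the transition state form a ring of six atoms: C2, C6, C8, C5, O4 and C7.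

In the product, C2 and C5 end up linked by three bridges: the spiro carbon alone, the pair C6 and C8, and the pair C7 and O4. The cyclopropane ring is drawn unchanged on both sides, and so is the ethoxymethyl chain.

Now the fork. Both paths make exactly these bonds, from the same two molecules. They differ by name: the endo path ends at `CCOC[C@H:7]1[O:4][C@H:5]2[CH:8]=[CH:6][C@@H:2]1C21CC1`, the exo path at `CCOC[C@H:7]1[O:4][C@@H:5]2[CH:8]=[CH:6][C@H:2]1C21CC1`. The two product drawings differ at C2 and C5, and C7 is drawn alike.

Open points, to be answered in turn. How high is each barrier from the shared zero of the separated molecules? Which path comes out favoured? Where along the path does each transition state lie? Which new bond has come further on each path? And how do the two products compare?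

Energies now. What follows is electronic energy at ωB97M-V/def2-TZVP on geometries from B3LYP-D3(BJ)/def2-SVP in the gas phase, with each barrier counted from the separated molecules, wherever nothing else is named. Taking the two barriers side by side, from the endo path to the exo path the barrier in electronic energy above the separated molecules at ωB97M-V/def2-TZVP//B3LYP-D3(BJ)/def2-SVP in the gas phase goes up by 2.3 kcal/mol, from 20.7 kcal/mol to 23.0 kcal/mol. Verdict between the two: the endo path is favoured over the exo path, of the paths computed.

Then the transition states themselves, one question at a time. The bond orders are of Wiberg's kind, in the IAO basis, at B3LYP-D3(BJ)/def2-SVP. Where along the path do the saddle points lie? The transition state is central in both paths. Which of the two new bonds has come further? At the endo transition state, C2-C7 is further along than C5-O4. Same question for the other path: at the exo transition state, C5-O4 is less advanced than C2-C7. Setting the two paths next to each other, the two paths are about the same in the mean share of their change in bond order that the two forming bonds have made, the share of its change in bond order that C2-C7 has made, the share of its change in bond order that C5-O4 has made and the synchronicity, all at the transition state.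

And the two product sides? The reaction energy in electronic energy between the separate, relaxed molecules of the two sides at ωB97M-V/def2-TZVP//B3LYP-D3(BJ)/def2-SVP in the gas phase on the endo path, -9.8 kcal/mol, is lower than that on the exo path, -8.4 kcal/mol. A second pair of barriers to keep beside the gap: the barrier in electronic energy above the separated molecules at B3LYP-D3(BJ)/def2-SVP in the gas phase on the endo path, 16.7 kcal/mol, is lower than that on the exo path, 18.5 kcal/mol.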